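Let us begin with what is on the board, before we think about any energy. The chain `C/[CH:4]=[CH:8]\[CH:5]=[CH2:6]` is a diene with a methyl group on C4, and its other terminus, C6, is a bare methylene end. C8 and C5 sit between these two termini and carry only hydrogen. The alkyne `C[C:2]#[C:3]C#N` has a methyl group on C2 and a cyano group on C3.

Two termini and two alkyne carbons can pair in two ways, and we give each pairing its own name. On the meta path we draw `C/[CH:4]=[CH:8]\[CH:5]=[CH2:6].C[C:2]#[C:3]C#N>>C[C@H:4]1[CH:8]=[CH:5][CH2:6][C:3](C#N)=[C:2]1C`. Here C6-C3 forms and C4-C2 forms, joining the methyl-bearing C4 to the methyl-bearing C2. The product we write as `CC1=C(C#N)CC=C[C@@H]1C`. On the ortho path we draw `C/[CH:4]=[CH:8]\[CH:5]=[CH2:6].C[C:2]#[C:3]C#N>>C[C@H:4]1[CH:8]=[CH:5][CH2:6][C:2](C)=[C:3]1C#N`. Here C6-C2 forms and C4-C3 forms, joining C4 to the cyano-bearing C3. The product we write as `C[C:2]1=[C:3](C#N)[C@@H:4](C)[CH:8]=[CH:5][CH2:6]1`. Both drawings close a six-membered ring. In both, C5-C8 rises to a double bond, while C6-C5 and C8-C4 drop to single bonds. The bond between C2 and C3 drops to a double bond. So the fork lies only in which alkyne carbon meets which terminus.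

What would one expect from the structures alone? The forecaster reasoned that the methyl group on C4 would push the largest occupied-orbital coefficient of the diene onto C6. It reasoned that the cyano group would pull the largest empty-orbital coefficient of the alkyne onto C2. The forecaster expected that the best overlap would pair C6 with C2 on the ortho path. The forecaster argued that the meta path would set the methyl groups on C4 and C2 side by side as their bond forms. The forecaster reasoned that the ortho path would bring C4 up to C3, and that the slim linear cyano group would lie away from the forming bond. The forecaster expected that the ortho path would have the lower barrier.

Unless something else is named, an energy here is an electronic energy at ωB97M-V/def2-TZVP on geometries from B3LYP-D3(BJ)/def2-SVP in the gas phase and a barrier is counted from the separated molecules. On the barriers themselves, the blind forecast that the ortho path would have the lower barrier does not hold: the barrier in electronic energy above the separated molecules at ωB97M-V/def2-TZVP//B3LYP-D3(BJ)/def2-SVP in the gas phase on the meta path, 28.0 kcal/mol, and that on the ortho path, 27.5 kcal/mol, are about the same. Side by side on the board, the barrier in electronic energy above the separated molecules at ωB97M-V/def2-TZVP//B3LYP-D3(BJ)/def2-SVP in the gas phase of the ortho path and that of the meta path lie 0.5 kcal/mol apart, which counts as about the same. The ortho path and the meta path lie too close to name a winner.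

Now we look inside the two saddle points. In the calculation the reacting atoms of each transition state form a ring of six atoms. For the next comparison we fix our terms: by bond order is meant the Wiberg bond order in the IAO basis, by charge the IAO charge, at B3LYP-D3(BJ)/def2-SVP. The transition state is early in both paths. The two paths are about the same in the mean share of their change in bond order that the two forming bonds have made and the charge on C6, all at the transition state. Where the two structures part company, the synchronicity at the ortho transition state, 0.77, is smaller than that at the meta transition state, 0.83. Next we mark up the charges on the reacting atoms, and the meta structure carries a charge of -0.09 e on C4 at the meta transition state, a charge of -0.11 e on C3 and a charge of 0.02 e on C2. The ortho structure carries a charge of -0.07 e on C4 at the ortho transition state, a charge of 0.03 e on C2 and a charge of -0.12 e on C3.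

Leaving the saddle points for the two products, the reaction energy in electronic energy between the separate, relaxed molecules of the two sides at ωB97M-V/def2-TZVP//B3LYP-D3(BJ)/def2-SVP in the gas phase on the ortho path, -64.4 kcal/mol, is lower than that on the meta path, -63.3 kcal/mol. One last line goes on the board for the barriers: the barrier in electronic energy above the separated molecules at B3LYP-D3(BJ)/def2-SVP in the gas phase on the meta path, 22.5 kcal/mol, and that on the ortho path, 21.7 kcal/mol, are about the same.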